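`C/[N:3]=[C:2](\c1ccncc1)[O:9][c:8]1ccccc1`

C8-N3 has to form and C8-O9 has to break in `C/[N:3]=[C:2](\c1ccncc1)[O:9][c:8]1ccccc1>>C[N:3]([C:2](c1ccncc1)=[O:9])[c:8]1ccccc1`. The step drawn here, read from left to right, is a Chapman rearrangement. The left-hand molecule is an aryl imidate, in which C2 carries a double bond to N3 and a single bond to O9, and O9 is joined to a phenyl ring through the ring carbon C8. The right-hand molecule is a tertiary amide built from the same atoms, an isomer of the left-hand one. Its N3 holds three carbons: that of a methyl group, C2 and C8. C2-N3 drops to a single bond, and O9-C2 rises to a double bond. O9, the bridging oxygen of the imidate, is the carbonyl oxygen of the amide and has a bond to C2 alone. C8 is linked on each side to one end of a chain of three atoms, O9, C2 and N3: to the oxygen end on the left and to the nitrogen end on the right. No atom in either structure is drawn with a formal charge. C8 is a member of a six-membered carbon ring that bears no further substituent. The methyl carbon on N3 is the only saturated carbon in either structure. On C2 sits a pyridine ring, attached through the ring carbon opposite the ring nitrogen. That ring nitrogen stands outside the labelled atoms. Both reaction energies are differences between the reactant and the product, each at its lowest located minimum, product side less reactant side; the class is one in which one molecule becomes another; the geometries, the harmonic frequencies and the energies all come from one level, B3LYP-D3(BJ)/def2-SVP in the gas phase. This step has an electronic reaction energy of -22.3 kcal/mol; with zero-point energy it stands at -21.6 kcal/mol: a correction of +0.7 kcal/mol. The correction is a change in zero-point energy, the energy that every vibration keeps even at absolute zero: no molecule is gained or lost here, so the correction reflects stiffer or softer vibrations, not more or fewer of them. Leaving the class aside and counting all 14,077 computed steps in which one molecule becomes another, none larger than 26 non-hydrogen atoms, the corrections have their median at 0.0 kcal/mol; -0.9 kcal/mol to +1.8 kcal/mol holds four in five; where no class is known, nothing is added to the electronic reaction energy; keep a margin of 1.8 kcal/mol. Narrowed to this class (151 counted steps) the median correction is +0.6 kcal/mol and four in five fall between +0.3 kcal/mol and +0.8 kcal/mol; the step told here stands inside that range. With the class known, add 0.6 kcal/mol to a further step's electronic reaction energy to get the one with zero-point energy, with a margin of 0.3 kcal/mol (how far that range reaches from its median); what the margin covers is the correction's spread, not the error of a reaction energy. On this step the coarser rule adds nothing: -22.3 kcal/mol against -21.6 kcal/mol computed, 0.7 kcal/mol apart, inside the coarser rule's margin of 1.8 kcal/mol. By the class's rule the estimate is -22.3 kcal/mol plus 0.6 kcal/mol, or -21.7 kcal/mol: a gap of 0.1 kcal/mol to the computed -21.6 kcal/mol, inside that rule's margin of 0.3 kcal/mol; on this step the class's rule is the closer of the two.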